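When `C=CC(=C)Br` and `O=Cc1cccs1` close a six-membered ring, which end of the diene ends up on the carbonyl carbon, and in which of two shapes?

Start with what the drawings give. `Br[C:4]([CH:6]=[CH2:2])=[CH2:1]` has two methylene ends: C1 is bonded to C4, the carbon that carries bromine, and C2 is bonded to C6, the carbon that carries hydrogen. `c1csc([CH:7]=[O:8])c1` brings C7 and O8, with the thiophene ring on C7. Two bonds form in every case, one to C7 and one to O8, and the choice is which methylene end goes with which atom. Bromine stays on C4 and the thiophene ring stays on C7 in every product.

The para option is `Br[C:4]([CH:6]=[CH2:2])=[CH2:1].c1csc([CH:7]=[O:8])c1>>Br[C:4]1=[CH:6][CH2:2][C@@H:7](c2cccs2)[O:8][CH2:1]1`. Here C2-C7 and C1-O8 are the new bonds, the ring runs C4, C6, C2, C7, O8, C1, and C7 stands opposite C4 across the ring. The meta option is `Br[C:4]([CH:6]=[CH2:2])=[CH2:1].c1csc([CH:7]=[O:8])c1>>Br[C:4]1=[CH:6][CH2:2][O:8][C@H:7](c2cccs2)[CH2:1]1`. Here C1-C7 and C2-O8 are the new bonds, the ring runs C4, C6, C2, O8, C7, C1, and only C1 separates C7 from C4. In all four paths, C4-C6 rises to a double bond and C1-C4, C2-C6 and C7-O8 drop to single bonds.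

Each option comes in two shapes, exo and endo, with the same bonds made. The reacting atoms form a ring of six atoms at each transition state. The two computed products of a pair are mirror images, but the configuration at C7 is arbitrary, as each path gives both enantiomers.

That leaves four paths and some open questions. How far have the two new bonds come at each transition state? How high is each barrier? Between exo and endo on the meta side, which has the lower barrier?

The bond orders are of Wiberg's kind, in the IAO basis and the charges are IAO charges, at B3LYP-D3(BJ)/def2-SVP. Going through the paths in turn, C2-C7 stands at 40% of its change in bond order at the transition state of the exo para path, while C1-O8 stands at 47% of its change in bond order. On the meta side, C1-C7 stands at 44% of its change in bond order at the transition state of the endo meta path, and C2-O8 stands at 44% of its change in bond order. Its exo partner is next: C1-C7 stands at 43% of its change in bond order at the transition state of the exo meta path, and C2-O8 stands at 44% of its change in bond order. Then the remaining para structure: C2-C7 stands at 43% of its change in bond order at the transition state of the endo para path, and C1-O8 stands at 45% of its change in bond order.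

Now the energies. What follows is electronic energy at ωB97M-V/def2-TZVP on geometries from B3LYP-D3(BJ)/def2-SVP in the gas phase wherever nothing else is named, with each barrier counted from the separated molecules. In rising order of the barrier in electronic energy above the separated molecules at ωB97M-V/def2-TZVP//B3LYP-D3(BJ)/def2-SVP in the gas phase: the endo meta path, 25.3 kcal/mol; the exo meta path, 27.7 kcal/mol, and the endo para path, 27.9 kcal/mol, about the same; the exo para path, 29.6 kcal/mol. The series spans a range of 4.3 kcal/mol between the lowest and the highest value of the barrier in electronic energy above the separated molecules at ωB97M-V/def2-TZVP//B3LYP-D3(BJ)/def2-SVP in the gas phase in the series.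

On the exo and endo question at the meta side, the endo meta path is favoured over the exo meta path, of the paths computed, and the barrier in electronic energy above the separated molecules at ωB97M-V/def2-TZVP//B3LYP-D3(BJ)/def2-SVP in the gas phase of the endo meta path lies 2.4 kcal/mol below that of the exo meta path. Between the meta and para options within endo, the barrier in electronic energy above the separated molecules at ωB97M-V/def2-TZVP//B3LYP-D3(BJ)/def2-SVP in the gas phase of the endo para path lies 2.6 kcal/mol above that of the endo meta path. Across both differences at once, the barrier in electronic energy above the separated molecules at ωB97M-V/def2-TZVP//B3LYP-D3(BJ)/def2-SVP in the gas phase of the exo para path lies 4.3 kcal/mol above that of the endo meta path.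

What about the balance of the two new bonds at the saddle points? C2-O8 and C1-C7 are about equally far along at the transition state of the endo meta path, and C2-O8 and C1-C7 are about equally far along at the transition state of the exo meta path. On the para side, at the transition state of the endo para path, C1-O8 and C2-C7 are about equally far along. And where on the path do these structures stand? The transition state is central in all four paths.

What charge does the carbonyl pair carry at each saddle point? The calculation places a charge of 0.15 e on C7 at the transition state of the endo meta path and a charge of -0.43 e on O8. The exo partner has a charge of 0.14 e on C7 at the transition state of the exo meta path and a charge of -0.41 e on O8. One para structure has a charge of 0.15 e on C7 at the transition state of the endo para path and a charge of -0.42 e on O8, and the other has a charge of 0.14 e on C7 at the transition state of the exo para path and a charge of -0.40 e on O8.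

Now the reaction energies, at the product side of the fork. In rising order of the reaction energy in electronic energy between the separate, relaxed molecules of the two sides at ωB97M-V/def2-TZVP//B3LYP-D3(BJ)/def2-SVP in the gas phase: the exo meta path, -24.2 kcal/mol, and the exo para path, -24.0 kcal/mol, and the endo meta path, -23.6 kcal/mol, and the endo para path, -23.3 kcal/mol, about the same. Within the meta pair and within the para pair, the gap in reaction energy can only come from the conformers computed.

A second set of barriers stands beside these: the meta pair has a 19.7 kcal/mol barrier in electronic energy above the separated molecules at B3LYP-D3(BJ)/def2-SVP in the gas phase on the endo meta path and a 22.0 kcal/mol barrier in electronic energy above the separated molecules at B3LYP-D3(BJ)/def2-SVP in the gas phase on the exo meta path. The para pair has a 22.3 kcal/mol barrier in electronic energy above the separated molecules at B3LYP-D3(BJ)/def2-SVP in the gas phase on the endo para path and a 24.0 kcal/mol barrier in electronic energy above the separated molecules at B3LYP-D3(BJ)/def2-SVP in the gas phase on the exo para path.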